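`C[C:1](=[CH2:7])/[CH:8]=[CH:9]/Cl.N#C[C:6]#[CH:5]>>C[C:1]1=[CH:8][C@H:9](Cl)[CH:5]=[C:6](C#N)[CH2:7]1`

`CC(=O)O/[CH:9]=[CH:8]/[C:1](C)=[CH2:7].N#C[C:6]#[CH:5]>>CC(=O)O[C@H:9]1[CH:8]=[C:1](C)[CH2:7][C:6](C#N)=[CH:5]1`

The two reactions shown share their class: either one, taken from left to right as drawn, is a Diels-Alder reaction with an alkyne as the dienophile.

The one change between the two reactions is the group on C9: a chlorine atom in the chloro member, and an acetoxy group, bound through its ester oxygen, in the acetoxy member. The left-hand side of each reaction holds two molecules. One is a diene with the double bonds C7-C1 and C8-C9, a methyl group on C1 and the varied group on C9. The other is an alkyne with the triple bond C6-C5 and a cyano group on C6. The right-hand side of each holds one molecule, a ring of six carbon atoms in the sequence C1, C8, C9, C5, C6, C7. In both members two bonds form, C7-C6 and C9-C5. C7-C1 drops to a single bond, C8-C9 drops to a single bond, C1-C8 rises to a double bond, and C6-C5 goes from triple to double. The varied group sits on an atom whose bonds change, on both sides of the reaction. On the left-hand side, C9 is a doubly bound end of the diene. On the right-hand side, C9 is a ring carbon with single bonds to C8, C5, the group and a hydrogen atom.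

Both reaction energies are defined alike: the difference between the separate, relaxed molecules of the two sides, with the left-hand side subtracted; which member has the lower, that is the more negative, reaction energy is said only for differences above 1.0 kcal/mol; the reaction energies compared are electronic ones, from the single level B3LYP-D3(BJ)/def2-SVP; in the solvent model no structure is relaxed again: reactants and products stand as optimised in the gas phase.

The chloro member's reaction energy in the gas phase amounts to -68.6 kcal/mol, the acetoxy member's to -66.0 kcal/mol: a difference of 2.6 kcal/mol, and the chloro member lies lower.

Taken in a conductor-like polarizable continuum model of acetonitrile, the reaction energy is -69.1 kcal/mol in the chloro member's case and -65.8 kcal/mol in the acetoxy member's: the chloro member is lower in reaction energy by 3.3 kcal/mol.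

Run the acetoxy member's reaction forwards and the chloro member's backwards, on paper: the energy of that exchange is the acetoxy member's reaction energy less the chloro member's.

The step from the gas phase to the conductor-like model of acetonitrile changes the reaction energy of the chloro member by -0.5 kcal/mol and that of the acetoxy member by +0.2 kcal/mol; the difference was +2.6 kcal/mol and becomes +3.3 kcal/mol: a change of 0.7 kcal/mol.

Within the class (67 counted pairs from 89 reactions), a pair's difference changes by a median of 0.4 kcal/mol, against 1.1 kcal/mol for a reaction energy alone, both as sizes; in eight pairs out of ten the change is 0.9 kcal/mol or less; 53 pairs can be ranked in the gas phase, and in the conductor-like model of acetonitrile the ranking is unchanged in 46, reversed in none and lost, as too close, in 7; this pair was itself counted.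

In the case of one more pair from this class, the difference in the gas phase is kept as the estimate in the conductor-like model of acetonitrile, with 0.9 kcal/mol either way covering eight cases out of ten; the lower member stays the lower in 46 of 53 pairs that can be ranked; single reaction energies are shifted at least twice as much, 1.1 kcal/mol against 0.4 kcal/mol in the median; the counts compare one setting with the other and give no verdict on the continuum model.

In this pair the difference changes by 0.7 kcal/mol, within the rule's 0.9 kcal/mol; the chloro member stays the lower member, in the gas phase and in the conductor-like model of acetonitrile.

How often such an estimate holds was counted on some computed cases of the class; for further cases it may hold less often.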